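Start where the forecaster started, with nothing but the structures in front of you: `CC(=O)O/[CH:9]=[CH:6]\[CH:2]=[CH2:4].FC[CH:1]=[O:7]>>CC(=O)O[C@@H:9]1[CH:6]=[CH:2][CH2:4][O:7][C@H:1]1CF`. The step drawn here, read from left to right, is a hetero-Diels-Alder reaction of a diene with a heterodienophile. Partner A is `[CH2:4]=[CH:2]/[CH:6]=[CH:9]\OC(C)=O`, which bears C2, C4, C6 and C9, and partner B is `[O:7]=[CH:1]CF`, which bears C1 and O7.

Read the drawing before anything else. The ester group stands on C9, and the fluoromethyl group stands on C1. The new bonds are C9-C1 and C4-O7, and they close a ring of six atoms. C1-O7 drops to a single bond, C9-C6 drops to a single bond, C2-C4 drops to a single bond, and C6-C2 rises to a double bond.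

What would you say from this alone? The forecaster thought the aldehyde was the place to begin: the fluoromethyl group should make C1 more electrophilic. It reasoned that the carbonyl oxygen would be a poor nucleophile toward C4. The forecaster concluded that the contact between C9 and C1 should be the real driving interaction. Hence C9-C1 should be well formed at the transition state, and C4-O7 should still be much longer there.

How high should the climb be? The forecaster judged that the fluoromethyl group should bring the barrier down somewhat. It reasoned that the cis placement of the ester group on the diene would add a cost. And what should the transition state look like as a whole? The forecaster concluded that it should be central overall.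

Keep those thoughts on the board while we open the calculation, and take the geometry to begin with. The optimised saddle point has C9-C1 at 2.03 Å at the transition state. The forecast of 2.10 Å for C9-C1 proved 0.07 Å too long, which counts as a hit.

Now turn to the oxygen end of the same structure, where the calculation places C4-O7 at 2.01 Å. The forecast of 2.65 Å for C4-O7 proved 0.64 Å too long. For comparison, the path ends with C9-C1 at 1.53 Å at the product end of the path and C4-O7 at 1.41 Å.

How far have the bonds come at the saddle point? You need a definition for that: the bond orders are of Wiberg's kind, in the IAO basis and the charges are IAO charges, at B3LYP-D3(BJ)/def2-SVP. The two new bonds show a bond order of 0.46 for C9-C1 at the transition state and a bond order of 0.39 for C4-O7. The diene chain shows a bond order of 1.47 for C6-C2, a bond order of 1.32 for C9-C6 and a bond order of 1.43 for C2-C4. The old carbonyl bond stands at a bond order of 1.42 for C1-O7. Measured against the ends of the path, C9-C1 has covered 47% of the way to its product bond order, and C4-O7 has covered 40% of the way to its product bond order. On average the two forming bonds stand at 44% of their change in bond order, and the calculation reports a synchronicity of 0.92 at the transition state. The path runs in one stage. The blind forecast that the transition state would be central holds: this is a central transition state.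

Where does the charge go? Partner A has given up 0.20 e of charge at the transition state, and partner B has taken up 0.20 e of charge at the transition state. Look at one atom of the aldehyde, and you find C1 with a charge of 0.26 e at the reactant end of the path beside C1 with a charge of 0.13 e at the transition state.

What does it cost to reach this structure? Fix the convention for energies now: unless something else is named, an energy here is an electronic energy with zero-point energy at ωB97M-V/def2-TZVP on geometries from B3LYP-D3(BJ)/def2-SVP in the gas phase and a barrier is counted from the separated molecules. Split the cost between the partners, and the balance reads like this: the 31.7 kcal/mol of electronic energy to distort partner A, the 13.8 kcal/mol of electronic energy to distort partner B and the electronic interaction energy of -25.5 kcal/mol between them add up to the barrier of 20.0 kcal/mol in electronic energy above the separated molecules at B3LYP-D3(BJ)/def2-SVP in the gas phase. The electronic distortion energy of partner B at B3LYP-D3(BJ)/def2-SVP in the gas phase, 13.8 kcal/mol, is smaller than that of partner A, 31.7 kcal/mol.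

And the whole step, from one side to the other? The calculation arrives at a reaction energy of -23.0 kcal/mol at ωB97M-V/def2-TZVP//B3LYP-D3(BJ)/def2-SVP in the gas phase, in electronic energy with zero-point energy, between the separate, relaxed molecules of the two sides.

So how high is the barrier itself? On the geometries optimised at B3LYP-D3(BJ)/def2-SVP, the saddle point's and those of the minima on both sides, the barrier in electronic energy with zero-point energy above the separated molecules in the gas phase comes to 22.7 kcal/mol at B3LYP-D3(BJ)/def2-SVP, 22.1 kcal/mol at B3LYP-D3(BJ)/6-31G(d), 28.4 kcal/mol at M06-2X/def2-TZVP, 26.3 kcal/mol at ωB97X-D/def2-SVP and 28.7 kcal/mol at ωB97M-V/def2-TZVP. The blind forecast of 20.0 kcal/mol for the barrier in electronic energy with zero-point energy above the separated molecules at ωB97M-V/def2-TZVP//B3LYP-D3(BJ)/def2-SVP in the gas phase proved 8.7 kcal/mol too low.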